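Start with the groups around the reacting atoms in this reaction: `C=C(C)/[N:7]=[CH:2]/C>>C=C(C)/[NH+:7]=[C-:2]/C`. C2 carries a methyl group and the hydrogen H2, and a double bond ties it to N7. N7 carries a carbon that bears a methylene end and a methyl group. You can read the whole change off the two sides of the arrow. The bond N7-H2 forms and the bond C2-H2 breaks, so H2 moves between two neighbouring atoms. The bond between C2 and N7 is drawn double on both sides. The left side has no formal charges, while the right side has a plus on N7 and a minus on C2. The group on N7 and the methyl group on C2 are drawn the same on both sides.

What can you reason out from that drawing alone? Let me give you a forecaster's line of thought. The forecaster reasoned that the shift would need a tight three-centre arrangement, with the hydrogen bridging C2 and N7. It argued that orbital symmetry would disfavour such a shift for a closed-shell system. The forecaster thought the substituents would do little to help. It reasoned that the methyl group on C2 would slightly destabilise a carbanion there. The forecaster concluded with a figure for the barrier from these arguments.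

How should the saddle point look? The forecaster assumed a strongly uphill step, so it expected a transition state that resembles the product. It pictured a hydrogen already largely transferred at that point. Which bond should move ahead of the other? The forecaster reasoned that C2-H2 would stretch noticeably before any real N7-H2 bonding would appear. And how many stages should you look for? The forecaster expected no intermediate, with a single passage through one transition state.

Now leave the drawing and walk along the path with the calculation. The level is B3LYP-D3(BJ)/def2-SVP in the gas phase and the energies are given in electronic energy, unless something else is named; a barrier is counted from the minimum at the reactant end of the path. Bond orders are Wiberg bond orders in the IAO basis.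

Keep your eye on H2 and its two neighbours. Where does this hydrogen stand near the start of the stretch? 5% into the stretch of the path in which the bonds change, the electronic energy at B3LYP-D3(BJ)/def2-SVP in the gas phase stands at 71.7 kcal/mol above the minimum at the reactant end of the path; N7-H2 is 1.56 Å long (bond order 0.09), C2-H2 is 1.18 Å long (0.85).

Next, go to the top of the climb. Where does the transition state lie? In the calculation, the transition state lies at 48% of the stretch of the path in which the bonds change. How high is it? The climb comes out as a barrier of 92.9 kcal/mol in electronic energy above the minimum at the reactant end of the path at B3LYP-D3(BJ)/def2-SVP in the gas phase. Beside it stands a barrier of 88.1 kcal/mol in electronic energy above the minimum at the reactant end of the path at ωB97M-V/def2-TZVP//B3LYP-D3(BJ)/def2-SVP in the gas phase. The blind forecast of 65.0 kcal/mol for the barrier in electronic energy above the minimum at the reactant end of the path at B3LYP-D3(BJ)/def2-SVP in the gas phase was 27.9 kcal/mol too low. On the position of the saddle point, the blind forecast that the transition state would be late does not hold: judged by how far the bond changes have come, the transition state is central.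

Do the two bonds change together or one after the other? C2-H2 is half changed at 44% of the stretch of the path in which the bonds change, and N7-H2 is half changed at 47% of that stretch. With regard to the sequence, the blind forecast that C2-H2 would change before N7-H2 along the path stays open: the calculation does not settle it.

And what about the overall shape of the path? The forecast that the path would run in one stage holds: the path runs in one stage.

Now look at the same two bonds on the other side of the transition state, and ask where H2 stands there. 72% into the stretch of the path in which the bonds change, the electronic energy at B3LYP-D3(BJ)/def2-SVP in the gas phase stands at 88.3 kcal/mol above the minimum at the reactant end of the path; N7-H2 is 1.12 Å long (bond order 0.66), C2-H2 is 1.47 Å long (0.23). At 72% of that stretch the path is not yet at its end: the energy there lies 55.8 kcal/mol above the minimum at the product end of the path. The step as a whole carries a reaction energy in electronic energy between the minima at the two ends of the path at B3LYP-D3(BJ)/def2-SVP in the gas phase that comes to 32.5 kcal/mol.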